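`Fc1ccc([N:4]=[N+:8]=[N-:1])cc1.C[C:5](C)=[CH:9]CC#N`

Exam question: what does exchanging the group on C9 do to the addition of the azide to the alkene, both at the barrier and at the transition state?

The two structures differ in one group: on C9 the cyanomethyl member carries a cyanomethyl group and the trifluoromethoxy member carries a trifluoromethoxy group, while the azide `[N-]=[N+]=Nc1ccc(F)cc1` is the partner in both. The cyanomethyl member reacts as `Fc1ccc([N:4]=[N+:8]=[N-:1])cc1.C[C:5](C)=[CH:9]CC#N>>C[C:5]1(C)[N:1]=[N:8][N:4](c2ccc(F)cc2)[C@@H:9]1CC#N`, the trifluoromethoxy member as `Fc1ccc([N:4]=[N+:8]=[N-:1])cc1.C[C:5](C)=[CH:9]OC(F)(F)F>>C[C:5]1(C)[N:1]=[N:8][N:4](c2ccc(F)cc2)[C@@H:9]1OC(F)(F)F`. Reading the labels, N4 of the azide bonds to C9 and the terminal N1 bonds to C5, so a ring of five atoms closes, holding C5, N1, N8, N4 and C9. The varied group sits directly on an atom of a forming bond, N4-C9; C5, at the forming bond N1-C5, is the neighbouring carbon.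

The open questions are these. How high is the barrier in each member? How long are the two new bonds at each transition state? What charge sits on C9 there, and where does the step end?

The level is ωB97M-V/def2-TZVP//B3LYP-D3(BJ)/def2-SVP in the gas phase, the energies are given in electronic energy and a barrier is counted from the separated molecules, unless something else is named. As for the height of the barrier, going from the cyanomethyl member to the trifluoromethoxy member raises the barrier in electronic energy above the separated molecules at ωB97M-V/def2-TZVP//B3LYP-D3(BJ)/def2-SVP in the gas phase by 1.5 kcal/mol, from 19.9 kcal/mol to 21.4 kcal/mol.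

Now the two transition states. By bond order is meant the Wiberg bond order in the IAO basis, by charge the IAO charge, at B3LYP-D3(BJ)/def2-SVP. On the position along the path, the transition state is early in both members. The bond to ask about is N4-C9, at the carbon that carries the group, and its partner is N1-C5. In the optimised structures, N1-C5 at the transition state of the cyanomethyl member, 2.10 Å, is shorter than N4-C9, 2.18 Å, while N4-C9 at the transition state of the trifluoromethoxy member, 2.19 Å, is longer than N1-C5, 2.09 Å. Set against each other, the two members are about the same in the N4-C9 distance, the N1-C5 distance, the charge on N4, the charge on N1 and the charge on C5, all at the transition state.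

What charge does C9 carry, the atom bearing the group? The charge on C9 at the transition state of the trifluoromethoxy member, 0.05 e, is more positive than that at the transition state of the cyanomethyl member, -0.10 e.

The step ends in the ring products `CC1(C)N=NN(c2ccc(F)cc2)[C@@H]1CC#N` and `CC1(C)N=NN(c2ccc(F)cc2)[C@@H]1OC(F)(F)F`, and for these two the reaction energy in electronic energy between the separate, relaxed molecules of the two sides at ωB97M-V/def2-TZVP//B3LYP-D3(BJ)/def2-SVP in the gas phase for the trifluoromethoxy member, -33.9 kcal/mol, is lower than that for the cyanomethyl member, -32.2 kcal/mol.

Finally, for the barrier, the barrier in electronic energy above the separated molecules at B3LYP-D3(BJ)/def2-SVP in the gas phase for the trifluoromethoxy member, 15.1 kcal/mol, is higher than that for the cyanomethyl member, 13.1 kcal/mol.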